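Both reactants, `C[C@H:7]1[CH:2]=[CH:6][CH2:3][N:4]=[N:9]1` and `Fc1ccc([C@@H:7]2[CH:2]=[CH:6][CH2:3][N:4]=[N:9]2)cc1`, are six-membered rings that hold a nitrogen-nitrogen double bond between N4 and N9 and a carbon-carbon double bond between C2 and C6. C7 is bonded to N9 and C2 and carries the group that varies, a methyl group in one member and a 4-fluorophenyl group in the other, while C3 is a methylene carbon bonded to N4 and C6. In the reaction C7-N9 and C3-N4 break, N4 and N9 leave as dinitrogen, and C7, C2, C6 and C3 remain as a diene. The one change sits directly on an atom that loses a bond.

From the structures one would expect the group on C7 to be a spectator in the reactant, with C7 saturated and out of conjugation with the ring double bond. The forecaster reasoned that C7 would turn toward a planar alkene carbon at the transition state, where it would gain from any group able to delocalize electron density. An aryl ring should overlap with the orbital emerging at C7, while a methyl group should offer less. The forecaster assumed that forming dinitrogen would drive both reactions equally. The forecaster concluded that the 4-fluorophenyl member would have the lower barrier, and it guessed a definite size for the gap.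

Energies are given in electronic energy at ωB97M-V/def2-TZVP//B3LYP-D3(BJ)/def2-SVP in the gas phase, unless something else is named, and a barrier is counted from the reactant at its lowest located minimum. The blind forecast that the 4-fluorophenyl member would have the lower barrier holds: the barrier in electronic energy above the reactant at its lowest located minimum at ωB97M-V/def2-TZVP//B3LYP-D3(BJ)/def2-SVP in the gas phase for the 4-fluorophenyl member, 9.3 kcal/mol, is lower than that for the methyl member, 11.8 kcal/mol. On the size of the gap, the blind forecast of 2.5 kcal/mol for the gap by which the 4-fluorophenyl member would lie below the other, both barriers taken in electronic energy above the reactant at its lowest located minimum at ωB97M-V/def2-TZVP//B3LYP-D3(BJ)/def2-SVP in the gas phase, came out exactly right, which counts as a hit. In the calculation, the barrier in electronic energy above the reactant at its lowest located minimum at ωB97M-V/def2-TZVP//B3LYP-D3(BJ)/def2-SVP in the gas phase of the 4-fluorophenyl member lies 2.5 kcal/mol below that of the methyl member.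

By bond order is meant the Wiberg bond order in the IAO basis, by charge the IAO charge, at B3LYP-D3(BJ)/def2-SVP. The transition state is early in both members. The bond at the carbon bearing the group comes next: C7-N9 at the transition state of the methyl member, 1.85 Å, is shorter than that bond at the transition state of the 4-fluorophenyl member, 1.91 Å. Then C3-N4, at the other end of the ring: C3-N4 at the transition state of the methyl member, 1.80 Å, is longer than that bond at the transition state of the 4-fluorophenyl member, 1.69 Å. Within the methyl member, C7-N9 and C3-N4 are about equally far along at the transition state of the methyl member, and C3-N4 at the transition state of the methyl member, 1.80 Å, is shorter than C7-N9, 1.85 Å. In the 4-fluorophenyl member, C7-N9 at the transition state of the 4-fluorophenyl member, 1.91 Å, is longer than C3-N4, 1.69 Å. At C7 itself, the charge on C7 at the transition state of the 4-fluorophenyl member, -0.09 e, is more negative than that at the transition state of the methyl member, -0.06 e. At the other reacting atoms, the two members are about the same in the charge on C3, the charge on N4 and the charge on N9, all at the transition state. The step ends at the diene and dinitrogen, where the reaction energy in electronic energy between the separate, relaxed molecules of the two sides at ωB97M-V/def2-TZVP//B3LYP-D3(BJ)/def2-SVP in the gas phase for the methyl member, -37.0 kcal/mol, is higher than that for the 4-fluorophenyl member, -40.8 kcal/mol.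

And the C3-N4 distance at the transition state, how does it go along with the barrier? In this pair the lower barrier in electronic energy above the reactant at its lowest located minimum at ωB97M-V/def2-TZVP//B3LYP-D3(BJ)/def2-SVP in the gas phase goes with the shorter C3-N4 distance at the transition state.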